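The case opens at the reactant end of the path, where every bond stands as drawn on the left of the reaction: `CC(C)[C@@:9]1(C(F)(F)F)[CH2:7][C:2](=O)[O:1]1>>CC(C)[C:9](C(F)(F)F)=[O:1].O=[C:2]=[CH2:7]`. As drawn, from left to right, this step is a [2+2] cycloreversion of a beta-lactone to a ketene and a carbonyl compound.

The reactant, `CC(C)[C@@:9]1(C(F)(F)F)[CH2:7][C:2](=O)[O:1]1`, is a single molecule built around a four-membered ring of O1, C2, C7 and C9. Going round that ring, O1 is bonded to C2, C2 to C7, C7 to C9, and C9 back to O1. C2 is the carbonyl carbon of the lactone: besides its two ring neighbours it carries an oxygen without a label, drawn with a double bond on both sides of the reaction. C7 is a methylene carbon, with two hydrogens and no other group. C9 carries no hydrogen. Besides O1 and C7 it bears an isopropyl group and a trifluoromethyl group, so that four different groups meet at this carbon, and the reactant is drawn with a defined configuration there.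

Two bonds of the ring break in this step: C7-C9 and O1-C2, which stand opposite each other in the ring. The other two ring bonds stay in place and change their order. C7-C2 rises to a double bond, and C9-O1 rises to a double bond. The ring thus opens into two molecules, and one reactant gives two products.

The right side of the reaction divides the atoms accordingly. The carbonyl compound `CC(C)[C:9](=[O:1])C(F)(F)F` contains C9 and O1, with the isopropyl group and the trifluoromethyl group still on C9. That carbon bears three groups in the product, and the drawn configuration has no counterpart there. The ketene `[CH2:7]=[C:2]=O` contains C7, C2 and the unlabelled oxygen, with C2 doubly bonded to each of its two neighbours and the two hydrogens on C7. Every substituent of the ring thus ends up in the carbonyl compound.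

The question for the path is how far C7-C9 and O1-C2 have come at the saddle point, and where that places this step among its like.

Counted from the minimum at the reactant end of the path, the energies are electronic, at B3LYP-D3(BJ)/def2-SVP in the gas phase; how far a bond has come is measured by the share made of its change in Wiberg bond order from end to end of the path. The step has a barrier of 54.9 kcal/mol and a reaction energy of +28.1 kcal/mol. The saddle point has C7-C9 at 2.11 Å (bond order 0.39) and O1-C2 at 1.97 Å (bond order 0.30). The 143 steps of its class, computed alike, have a median of 62% for how far the two breaking bonds have come at the saddle point, and eight of ten lie between 55% and 68%; here it is 65% on the mean: this step lies inside that span. Halved at the median of their reaction energies, +25.4 kcal/mol, these steps show a median of 57% at the saddle points of the less uphill half and of 65% in the other half: in this class the bonds have come less far at the saddle points of the less uphill steps; this step is of the more uphill half. Beside two other classes computed alike, from the most downhill on, each with its median reaction energy and the median of how far the bonds have come at its saddle points: a 1,3-dipolar cycloaddition of a nitrile sulfide to an alkyne, 205 steps: -75.4 kcal/mol, 18%; a transfer of two hydrogens from formic acid to a carbonyl group, drawn as one step, 66 steps: -17.7 kcal/mol, 42%; this step's class, 143 steps: +25.4 kcal/mol, 62%. On a next step of this step's class allow for 7 points to either side of the class's median: eight of ten or more of its steps lie within that; less far the less uphill that next step is.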